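I start with what is drawn. The chain `FC(F)[C:4]#[N+:7][S-:8]` has three reacting atoms in a row: C4, N7 and S8. The difluoromethyl group sits on C4. N7 carries the formal positive charge. S8 carries the formal negative charge and stands at the bare end of the chain.

The other molecule, `C1=C(c2ncco2)CCC1`, is a five-membered carbon ring with one double bond. Its labelled form is `c1coc([C:3]2=[CH:6]CCC2)n1`. The double bond joins C3 and C6. C3 carries an oxazole ring, attached through the oxazole carbon that lies between nitrogen and oxygen. C3 has no hydrogen. C6 carries one hydrogen. Each of the two has a ring methylene as its remaining neighbour.

So the chain has two different ends, and the alkene has two different ends. That gives me a fork. C4 can go to either alkene carbon, and S8 takes the other one.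

Path 2 pairs C4 with C3 and S8 with C6. C4-C3 forms, S8-C6 forms, and the product is `FC(F)[C:4]1=[N:7][S:8][C@H:6]2CCC[C@@:3]12c1ncco1`. Path 1 swaps the pairs. C4-C6 forms, S8-C3 forms, and the product is `FC(F)[C:4]1=[N:7][S:8][C@:3]2(c3ncco3)CCC[C@H:6]12`. On both paths two bonds form, C4-N7 drops to a double bond and the alkene bond drops to a single bond. A new ring closes through C4, N7, S8 and the two alkene carbons.

What barrier does each pairing have? I look at the forecast made from the structures alone. The forecaster reasoned that S8 would form long bonds as a single atom and would tolerate the substituted carbon C3. The forecaster thought that C4 would drag its difluoromethyl group along and should struggle at C3. The forecaster argued that the difluoromethyl group should lower the empty orbital of the chain. It reasoned that this orbital would sit mainly on C4. It reasoned that the filled orbital of the alkene would be larger on C6. Both lines of thought would pair C4 with C6 and leave S8 for C3. The forecaster expected that path 1 would have the lower barrier.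

What follows is electronic energy at ωB97M-V/def2-TZVP on geometries from B3LYP-D3(BJ)/def2-SVP in the gas phase wherever nothing else is named, with each barrier counted from the separated molecules. The blind forecast that path 1 would have the lower barrier does not hold: the barrier in electronic energy above the separated molecules at ωB97M-V/def2-TZVP//B3LYP-D3(BJ)/def2-SVP in the gas phase on path 2, 3.8 kcal/mol, and that on path 1, 4.3 kcal/mol, are about the same.

Now I walk each path to its saddle point. I take path 2 now. The optimised structure has 2.26 Å for C4-C3 and 2.68 Å for S8-C6 at the transition state of path 2. How far has each bond come? Bond orders are Wiberg bond orders in the IAO basis, at B3LYP-D3(BJ)/def2-SVP. S8-C6 and C4-C3 are about equally far along at the transition state of path 2.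

Then path 1, with the pairs swapped. Here I read the C4-C6 and S8-C3 contacts. The saddle point has 2.21 Å for C4-C6 and 3.13 Å for S8-C3 at the transition state of path 1.

I have both saddle points in hand. I put the two barriers side by side. The barrier in electronic energy above the separated molecules at ωB97M-V/def2-TZVP//B3LYP-D3(BJ)/def2-SVP in the gas phase of path 1 and that of path 2 lie 0.5 kcal/mol apart, which counts as about the same. Path 2 and path 1 lie too close to name a winner.

Now I compare the saddle points, one question at a time. How much of the bond change has happened on each path? The mean share of their change in bond order that the two forming bonds have made at the transition state of path 2, 29%, is larger than that at the transition state of path 1, 21%. How evenly do the two forming bonds move? The synchronicity at the transition state of path 1, 0.70, is smaller than that at the transition state of path 2, 0.96. Where do the saddle points stand along their paths? The transition state is early in both paths.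

Next come the products. In one, C3 is bonded to C4. In the other, C3 is bonded to S8. The reaction energy in electronic energy between the separate, relaxed molecules of the two sides at ωB97M-V/def2-TZVP//B3LYP-D3(BJ)/def2-SVP in the gas phase on path 2, -58.3 kcal/mol, and that on path 1, -59.3 kcal/mol, are about the same.

One comparison remains, and it concerns the barriers. The barrier in electronic energy above the separated molecules at B3LYP-D3(BJ)/def2-SVP in the gas phase on path 1, -2.9 kcal/mol, is lower than that on path 2, -0.9 kcal/mol.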